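Which groups sit at the reacting atoms? The step as drawn is `C/[C:5]([CH3:8])=[CH:7]/[CH:1]=[N:6]/c1cccc(C#N)c1>>C[C:5](=[CH2:8])/[CH:7]=[CH:1]\[NH:6]c1cccc(C#N)c1`. On the left, C8 is a methyl group on C5, and H8 is one of its hydrogens. C5 also bears a second methyl group, unlabelled. N6 bears a phenyl ring with a cyano group meta to the nitrogen.

As drawn, from left to right, this step is a [1,5] sigmatropic shift of hydrogen from a methyl group, cis to the imine carbon and facing the lone pair of nitrogen, to the nitrogen of a 1-azadiene, giving a dienamine.

What is each molecule? The reactant is an open-chain imine whose C1-N6 double bond and C5-C7 double bond are linked by the C7-C1 single bond, with the ring carbon drawn trans to C7 across C1-N6. The product is an open-chain dienamine, an isomer of the reactant, with a terminal methylene group at C8 and a nitrogen that carries hydrogen.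

Which bonds are new and which are gone? H8-N6 forms and H8-C8 breaks. C8 and N6 stand at the two ends of the chain C8, C5, C7, C1, N6.

What becomes of the chain between them? C8-C5 rises to a double bond and C5-C7 drops to a single bond. C7-C1 rises to a double bond and C1-N6 drops to a single bond. The new C7-C1 double bond is drawn with C5 and N6 cis.

Everything here is at B3LYP-D3(BJ)/def2-SVP in the gas phase, the geometries and harmonic frequencies too; for both reaction energies the reactant side's energy is taken off the product side's: a difference between the reactant and the product, each at its lowest located minimum; in this class one molecule becomes another. The electronic reaction energy of this step, 1.9 kcal/mol, becomes 2.7 kcal/mol with zero-point energy: the correction amounts to +0.8 kcal/mol. Zero-point energy is what vibrations hold even at absolute zero; the number of molecules stays the same, so no free motion is traded for vibration: the correction comes from vibrations that have grown stiffer or softer. Class aside, over 14,077 computed steps in which one molecule becomes another, none larger than 26 non-hydrogen atoms, the correction has a median of 0.0 kcal/mol, and four in five lie between -0.9 kcal/mol and +1.8 kcal/mol; so a step of no known class is estimated by its electronic reaction energy unchanged, with 1.8 kcal/mol as the margin. The 71 steps counted for this class have their median correction at +0.9 kcal/mol, and four in five of the corrections lie between +0.8 kcal/mol and +1.2 kcal/mol; this step's own correction lies at the lower end of that range. For a further step of the class: add 0.9 kcal/mol to its electronic reaction energy to obtain the one with zero-point energy; margin 0.3 kcal/mol (how far that range reaches from its median); it is the correction's spread that the margin measures: how accurate the reaction energy is at this level is another matter. Worked on this step, the rule by the count of molecules keeps 1.9 kcal/mol; computed: 2.7 kcal/mol; 0.8 kcal/mol apart, inside the count's margin of 1.8 kcal/mol. By the class's median, 1.9 kcal/mol plus 0.9 kcal/mol, the estimate for this step is 2.8 kcal/mol: a gap of 0.1 kcal/mol to the computed 2.7 kcal/mol, inside the class's margin of 0.3 kcal/mol; on this step the class's rule is the closer of the two.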